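The forecaster saw the structures of the two molecules, the bonds that change, the level and the medium. It saw no number of the calculation, neither an energy nor a length.

The reaction as drawn is `CC[N:3]=[N+:1]=[N-:2].C[C:9](C)=[CH:8]OC(F)(F)F>>CC[N:3]1[N:1]=[N:2][C:9](C)(C)[C@H:8]1OC(F)(F)F`. As drawn, from left to right, this step is a 1,3-dipolar cycloaddition of an azide to an alkene. Partner A is `CC[N:3]=[N+:1]=[N-:2]`, which bears N1, N2 and N3, and partner B is `C[C:9](C)=[CH:8]OC(F)(F)F`, which bears C8 and C9. In the drawing, N3 carries the ethyl group, C8 carries the trifluoromethoxy group and C9 carries two methyl groups. N1 stands in the middle of the azide chain, and N2 is its free end. The bonds N3-C8 and N2-C9 form, and the product holds a ring of five atoms: N3, N1, N2, C9 and C8.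

What should the two new bonds look like at the transition state? The forecaster reasoned that the oxygen on C8 would donate weakly into the double bond and that C9 would become the electron-rich end of the alkene. It mistook N3 for the electrophilic end of the azide and N2 for the nucleophilic end, though in an azide the substituted nitrogen is the nucleophilic end and the terminal nitrogen the electrophilic one. The forecaster concluded that the strongest attraction should lie between N3 and C8. It expected N3-C8 to be the more advanced bond and N2-C9 to trail on electronic grounds and because of the two methyl groups.

How high should the barrier be? The forecaster reasoned that it should be the barrier of an alkyl azide meeting a weakly activated alkene, and it expected the two methyl groups on C9 to add to the cost.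

What should the transition state look like as a whole? The forecaster pictured new bonds still long against their final lengths and an azide only partly bent, and it concluded that the transition state would be central.

Now the calculation. What lies along the path? The path has a single stage. Its saddle point has a single imaginary frequency of 427i cm-1.

How high is the climb to that point? The setting, unless another is named: electronic energy, PBE0-D3(BJ)/def2-TZVP//B3LYP-D3(BJ)/def2-SVP, the gas phase, with a barrier measured from the complex of the two partners. Counted from the separated molecules, the calculation yields a barrier of 14.6 kcal/mol in electronic energy above the separated molecules at B3LYP-D3(BJ)/def2-SVP in the gas phase. The climb from the complex comes to a barrier of 23.8 kcal/mol in electronic energy above the complex of the two partners at PBE0-D3(BJ)/def2-TZVP//B3LYP-D3(BJ)/def2-SVP in the gas phase. The blind forecast of 22.0 kcal/mol for the barrier in electronic energy above the complex of the two partners at PBE0-D3(BJ)/def2-TZVP//B3LYP-D3(BJ)/def2-SVP in the gas phase was 1.8 kcal/mol too low, which counts as a hit. The step as a whole carries a -29.2 kcal/mol reaction energy in electronic energy between the minima at the two ends of the path at PBE0-D3(BJ)/def2-TZVP//B3LYP-D3(BJ)/def2-SVP in the gas phase.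

What does the shape of the transition state cost each partner? Partner A requires 22.9 kcal/mol of electronic energy to distort partner A into its transition-state shape at B3LYP-D3(BJ)/def2-SVP in the gas phase. Partner B requires 10.8 kcal/mol of electronic energy to distort partner B into its transition-state shape at B3LYP-D3(BJ)/def2-SVP in the gas phase. Between the two stands an electronic interaction energy of -19.0 kcal/mol between the two distorted partners at the transition state at B3LYP-D3(BJ)/def2-SVP in the gas phase.

Where do the two new bonds stand in space? For the bond at C8, the optimised structure pairs an N3-C8 distance of 1.42 Å at the product end of the path with an N3-C8 distance of 2.16 Å at the transition state. The forecast of 2.10 Å for N3-C8 was 0.06 Å too short, which counts as a hit. The bond at C9 comes out with an N2-C9 distance of 1.49 Å at the product end of the path and an N2-C9 distance of 2.12 Å at the transition state. The forecast of 2.32 Å for N2-C9 was 0.20 Å too long. Side by side, N3-C8 at the transition state, 2.16 Å, is longer than N2-C9, 2.12 Å.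

How far have the bonds come in electronic terms? Charges are IAO charges and bond orders are Wiberg bond orders in the IAO basis, at B3LYP-D3(BJ)/def2-SVP. The bond order of N3-C8 at the transition state, 0.32, and that of N2-C9, 0.35, are about the same. N3-C8 stands at 31% of its change in bond order at the transition state, and N2-C9 stands at 37% of its change in bond order. By this measure, the forecast that N3-C8 would be the more advanced bond does not hold. On average the two forming bonds stand at 34% of their change in bond order. The calculation assigns the pair a synchronicity of 0.91 at the transition state. Inside the two partners the computed structure has N3-N1 with a bond order of 1.43 at the transition state, C8-C9 with a bond order of 1.47 and N1-N2 with a bond order of 2.06.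

Does charge pass between the partners on the way up? Partner A has taken up 0.06 e of charge at the transition state, and partner B has given up 0.06 e of charge at the transition state.

As to the look of the transition state, the blind forecast that the transition state would be central does not hold: the transition state is early.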